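`CC(C)[N:8]=[N+:4]=[N-:9].N#C[C:2](C#N)=[CH2:7]>>CC(C)[N:8]1[N:4]=[N:9][C:2](C#N)(C#N)[CH2:7]1`

`CC[N:8]=[N+:4]=[N-:9].N#C[C:2](C#N)=[CH2:7]>>CC[N:8]1[N:4]=[N:9][C:2](C#N)(C#N)[CH2:7]1`

One class holds both reactions shown: taken from left to right as drawn, either one is a 1,3-dipolar cycloaddition of an azide to an alkene.

Both members share one alkene on the left-hand side: C2 carries two cyano groups and is double-bonded to the methylene carbon C7. Beside it stands an azide, a chain of three nitrogen atoms, N8, N4 and N9, with a positive formal charge on N4 and a negative one on N9. The right-hand side of each reaction is a single molecule, a five-membered ring of the atoms N8, N4, N9, C2 and C7, and it carries no formal charges. Two bonds are new on that side: N8-C7 forms, and N9-C2 forms. The C7-C2 double bond drops to a single bond, and N8-N4 drops to a single bond. The one group changed from one member to the other is the group on N8: isopropyl in the isopropyl member, ethyl in the ethyl member. The isopropyl group is joined through a carbon bearing two methyl groups, the ethyl group through a carbon bearing one. On the left-hand side this group sits directly on N8, the end of the azide chain; on the right-hand side it sits directly on N8 as a ring atom, bonded to N4 and C7, and N8 is an atom whose bonds change.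

One definition serves both members: right-hand side less left-hand side, taken between the separate, relaxed molecules of the two sides; a difference of 1.0 kcal/mol or less is too close to call; above that, the lower reaction energy is the more negative or less positive one; neither the kind of energy nor the medium changes: each number is an electronic reaction energy in the gas phase; the same structures, those optimised at B3LYP-D3(BJ)/def2-SVP, are used at both levels. The isopropyl member has a reaction energy of -11.4 kcal/mol at B3LYP/def2-SVP, the ethyl member one of -12.6 kcal/mol; the ethyl member's reaction energy is the lower of the two, by 1.2 kcal/mol. At B3LYP-D3(BJ)/def2-SVP the isopropyl member shows a reaction energy of -18.3 kcal/mol, the ethyl member one of -18.7 kcal/mol: too close to call, the difference being 0.4 kcal/mol. The ethyl member's reaction energy less the isopropyl member's equals the energy of an exchange on paper, in which the ethyl member's reaction runs forwards and the isopropyl member's backwards. From B3LYP/def2-SVP to B3LYP-D3(BJ)/def2-SVP, -6.9 kcal/mol is the shift of the isopropyl member's reaction energy and -6.1 kcal/mol that of the ethyl member's; that takes the difference from -1.2 kcal/mol to -0.4 kcal/mol: a change of 0.8 kcal/mol. Within the class (837 counted pairs from 758 reactions), signs aside, the median is 7.1 kcal/mol for a reaction energy's shift and 0.6 kcal/mol for a difference's change, and 1.2 kcal/mol bounds the change in eight pairs out of ten; ranking is possible at B3LYP/def2-SVP for 578 pairs: at B3LYP-D3(BJ)/def2-SVP the ranking comes out the same in 501, opposite in none, too close to call in 77; this pair is one of the pairs counted for the class. If a further pair from the class is to be judged, take the difference as it stands at B3LYP/def2-SVP and use that value at B3LYP-D3(BJ)/def2-SVP: eight pairs out of ten stay within 1.2 kcal/mol; of the 578 ranked pairs the ranking survives in 501; a difference changes by 0.6 kcal/mol in the median, a reaction energy on its own shifts by 7.1 kcal/mol: at least twice as much; the counts compare one setting with the other and give no verdict on either level. For this pair the rule is off by 0.8 kcal/mol, a miss within the 1.2 kcal/mol that covers eight pairs in ten; the ethyl member lies lower at B3LYP/def2-SVP, while at B3LYP-D3(BJ)/def2-SVP no lower member can be named.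

How often such an estimate holds was counted on some computed cases of the class; for further cases it may hold less often.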